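I start where the forecaster started. The forecaster thought of a shift within a diene whose two alkene ends face each other across a chain. I write the starting material down: `C1CC1[C@@H:4]([CH2:2][CH:7]=[CH2:3])[CH:5]=[CH2:8]`. The product is `C1CC1/[CH:4]=[CH:5]\[CH2:8][CH2:3][CH:7]=[CH2:2]`.

I read the bonds off the drawing. C2-C4 breaks. C3-C8 forms. C7-C2 rises to a double bond, and C4-C5 rises to a double bond. C3-C7 drops to a single bond, and C5-C8 drops to a single bond. Six carbons take part: C2, C7, C3, C8, C5, C4. They close a ring of six atoms at the transition state, and its shape is a chair. A cyclopropyl ring hangs on C4. No other reacting atom carries a substituent.

Now the forecaster's reasoning. The forecaster argued that the cyclopropyl group should stabilise delocalised character growing on the carbon that bears it. It reasoned that this would pull the barrier down relative to an unsubstituted diene. The forecaster reasoned that the group would have to take the pseudoaxial place in the chair, and it thought that this would cost energy and offset the electronic benefit. It therefore expected a barrier close to that of the parent rearrangement.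

On the geometry, the forecaster pictured both partial bonds as long and roughly balanced. It expected the stabilised terminus to stretch the breaking bond, and it expected the forming bond to stretch as well. It guessed that the breaking bond would be the shorter of the two.

On the position, the forecaster reasoned that one sigma bond would be traded for an equivalent one and one pair of pi bonds for another. It expected the reaction to be close to thermoneutral, so the transition state should sit near the midpoint of the path.

That is the forecast. Now I turn to the calculation, geometry before energy. The saddle point has lengths of 2.13 Å for C3-C8 and 2.11 Å for C2-C4 at the transition state. It carries a single imaginary frequency of 494i cm-1. On the course of the path, the path runs in one stage.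

How far have the two bonds come? A convention is needed here: by bond order is meant the Wiberg bond order in the IAO basis, by charge the IAO charge, at B3LYP-D3(BJ)/def2-SVP. The calculation gives a C3-C8 bond order of 0.44 at the transition state and a C2-C4 bond order of 0.45. In the mean, on average the two forming and breaking bonds stand at 49% of their change in bond order.

Now the energies, and again a convention: what follows is electronic energy with zero-point energy at ωB97M-V/def2-TZVP on geometries from B3LYP-D3(BJ)/def2-SVP in the gas phase wherever nothing else is named, with each barrier counted from the minimum at the reactant end of the path. The calculation gives a barrier of 37.1 kcal/mol in electronic energy with zero-point energy above the minimum at the reactant end of the path at ωB97M-V/def2-TZVP//B3LYP-D3(BJ)/def2-SVP in the gas phase. The two ends of the path are joined by a reaction energy of -1.3 kcal/mol in electronic energy with zero-point energy between the minima at the two ends of the path at ωB97M-V/def2-TZVP//B3LYP-D3(BJ)/def2-SVP in the gas phase. I check how the functional weighs in: on this one geometry the barrier in electronic energy with zero-point energy above the minimum at the reactant end of the path in the gas phase comes to 30.7 kcal/mol at B3LYP-D3(BJ)/def2-SVP, 35.5 kcal/mol at M06-2X/def2-SVP, 34.9 kcal/mol at M06-2X/def2-TZVP, 31.7 kcal/mol at PBE0-D3(BJ)/def2-TZVP and 37.1 kcal/mol at ωB97M-V/def2-TZVP.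

I go through the guesses one at a time. On the height of the climb: the blind forecast of 33.0 kcal/mol for the barrier in electronic energy with zero-point energy above the minimum at the reactant end of the path at ωB97M-V/def2-TZVP//B3LYP-D3(BJ)/def2-SVP in the gas phase came out 4.1 kcal/mol too low. On the new bond: the blind forecast of 2.15 Å for C3-C8 at the transition state came out 0.02 Å too long, which counts as a hit. On the bond that goes: the forecast of 2.05 Å for C2-C4 came out 0.06 Å too short, which counts as a hit. On the place of the saddle point along the path: the blind forecast that the transition state would be central holds: the transition state is central.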